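Look at what sits on the reacting atoms in `C=C[N:5]=[N+:3]=[N-:6].C1CC[C:2](=[CH2:4])C1>>C=C[N:5]1[N:3]=[N:6][CH2:4][C:2]12CCCC2`. N5, at the inner end of the azide, carries the vinyl group. N6 is the bare terminal nitrogen, and N3 stands between them. On the alkene, C4 is a plain methylene end, while C2 belongs to the five-membered carbon ring and so has two ring carbons attached. The new bonds are N5-C2 and N6-C4, and C2 becomes a spiro centre shared by two five-membered rings.

As drawn, from left to right, this step is a 1,3-dipolar cycloaddition of an azide to an alkene.

The forecaster reasoned that neither partner would give a strong electronic push. It expected an unassisted addition. The forecaster thought the ring flanking C2 would have to approach the nitrogen bearing the vinyl group, and it judged that this would push the barrier up. For the overall energy, the forecaster reasoned that trading one pi bond of each partner for two carbon-nitrogen sigma bonds should release energy. It thought the three nitrogens in a row and the spiro centre would keep that release moderate.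

For the bookkeeping, unless something else is named, an energy here is an electronic energy at ωB97M-V/def2-TZVP on geometries from B3LYP-D3(BJ)/def2-SVP in the gas phase and a barrier is counted from the separated molecules. The calculation arrives at a barrier that comes to 20.4 kcal/mol above the separated molecules, in electronic energy at ωB97M-V/def2-TZVP//B3LYP-D3(BJ)/def2-SVP in the gas phase. The blind forecast of 24.0 kcal/mol for the barrier in electronic energy above the separated molecules at ωB97M-V/def2-TZVP//B3LYP-D3(BJ)/def2-SVP in the gas phase lies 3.6 kcal/mol over the calculated value.

Now we can walk through the other ways of quoting this same saddle point. The next entry is a barrier that comes to 21.5 kcal/mol above the separated molecules, in electronic energy with zero-point energy at ωB97M-V/def2-TZVP//B3LYP-D3(BJ)/def2-SVP in the gas phase. Then comes a barrier that comes to 21.0 kcal/mol above the separated molecules, in enthalpy at ωB97M-V/def2-TZVP//B3LYP-D3(BJ)/def2-SVP in the gas phase. Free energy is the next stop: going from electronic energy to free energy (harmonic, 1 atm) at B3LYP-D3(BJ)/def2-SVP in the gas phase raises the barrier, counted from the separated molecules, by 12.9 kcal/mol. That entry reads as a barrier that comes to 33.3 kcal/mol above the separated molecules, in free energy (harmonic, 1 atm) at ωB97M-V/def2-TZVP//B3LYP-D3(BJ)/def2-SVP in the gas phase. Handling the low modes separately yields a barrier that comes to 34.2 kcal/mol above the separated molecules, in free energy (low modes after Grimme, 1 atm) at ωB97M-V/def2-TZVP//B3LYP-D3(BJ)/def2-SVP in the gas phase.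

One choice remains. The standard state of a free energy for dissolved molecules is the agreed molar concentration at which each species is counted. On that footing the harmonic treatment shows a barrier that comes to 31.4 kcal/mol above the separated molecules, in free energy (harmonic, 1 M) at ωB97M-V/def2-TZVP//B3LYP-D3(BJ)/def2-SVP in the gas phase. The low-mode version of the same entry is a barrier that comes to 32.3 kcal/mol above the separated molecules, in free energy (low modes after Grimme, 1 M) at ωB97M-V/def2-TZVP//B3LYP-D3(BJ)/def2-SVP in the gas phase.

What remains is where the step leads. The path ends with a -24.9 kcal/mol reaction energy between the minima at the two ends of the path, in electronic energy at ωB97M-V/def2-TZVP//B3LYP-D3(BJ)/def2-SVP in the gas phase. It also carries a -20.5 kcal/mol reaction energy between the minima at the two ends of the path, in electronic energy at B3LYP-D3(BJ)/def2-SVP in the gas phase. Last stands a -32.4 kcal/mol reaction energy between the separate, relaxed molecules of the two sides, in electronic energy at ωB97M-V/def2-TZVP//B3LYP-D3(BJ)/def2-SVP in the gas phase. The blind forecast of -22.0 kcal/mol for the reaction energy in electronic energy between the separate, relaxed molecules of the two sides at ωB97M-V/def2-TZVP//B3LYP-D3(BJ)/def2-SVP in the gas phase lies 10.4 kcal/mol over the calculated value.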